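`c1coc([C:4]2=[CH:3][C@H:6]3O[C@@H:2]2[CH:1]=[CH:7]3)c1>>[CH:7]#[CH:1].c1coc(-[c:4]2[cH:2]o[cH:6][cH:3]2)c1`

`C1COC([C:4]2=[CH:3][C@H:6]3O[C@@H:2]2[CH:1]=[CH:7]3)O1>>[CH:7]#[CH:1].C1COC([c:4]2[cH:2]o[cH:6][cH:3]2)O1`

The two reactions drawn here belong to one class: read from left to right, each is a retro-Diels-Alder loss of an alkyne from a 7-oxanorbornadiene to a furan.

The 2-furyl member and the 1,3-dioxolan-2-yl member share one core: a six-membered carbon ring with two double bonds, spanned by a single bridging oxygen. That oxygen joins the bridgehead carbons C2 and C6. One double bond, C7-C1, carries only hydrogens; the other is C4-C3. In both members C2-C1 and C6-C7 break, and no new bond forms between atoms that were apart. C1 and C7 leave as acetylene, with C7-C1 becoming a triple bond. The ring of C2, C4, C3, C6 and the oxygen stays in place and becomes the furan. In it, C2-C4 and C3-C6 rise to double bonds, and C4-C3 drops to a single bond.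

The one group that is changed sits on C4. C4 keeps all its bonds to its neighbours, and it stands next to C2, which loses C2-C1. The 2-furyl member has a furan ring there, bound through the carbon beside its oxygen. The 1,3-dioxolan-2-yl member has a saturated five-membered ring with two oxygens, bound through the carbon between them. Each reaction gives acetylene and a furan that keeps its group on C4.

No structure is optimised anew for either level: the geometries are those of B3LYP-D3(BJ)/def2-SVP; the barriers are given in electronic energy, in the gas phase; no lower barrier is named where the two lie within 1.0 kcal/mol; the two barriers have the same kind of zero: the reactant at its lowest located minimum.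

The 2-furyl member comes to a barrier of 37.9 kcal/mol at B3LYP-D3(BJ)/def2-SVP, the 1,3-dioxolan-2-yl member to one of 36.6 kcal/mol; the 1,3-dioxolan-2-yl member's is the lower by 1.3 kcal/mol.

The barriers at ωB97M-V/def2-TZVP are 42.7 kcal/mol for the 2-furyl member and 41.9 kcal/mol for the 1,3-dioxolan-2-yl member: 0.8 kcal/mol apart, and so too close to call.

With the change of level the 2-furyl member's barrier moves by +4.8 kcal/mol and the 1,3-dioxolan-2-yl member's by +5.3 kcal/mol; taken as the 1,3-dioxolan-2-yl member's barrier less the 2-furyl member's, the gap is -1.3 kcal/mol at B3LYP-D3(BJ)/def2-SVP and -0.8 kcal/mol at ωB97M-V/def2-TZVP, a move of 0.5 kcal/mol.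

Over 202 counted pairs, made of 157 reactions of this class, the same change of level moves a barrier by 5.6 kcal/mol in the median and a pair's gap by 0.4 kcal/mol, sizes without sign; eight of ten gaps move by 0.9 kcal/mol or less; among the 95 pairs with a called gap at B3LYP-D3(BJ)/def2-SVP the order is the same at ωB97M-V/def2-TZVP for 73, the other way round for none and too close to call for 22; this pair is among those counted.

Where a further pair of the class comes in, the gap at B3LYP-D3(BJ)/def2-SVP carries over to ωB97M-V/def2-TZVP as it is, within 0.9 kcal/mol in eight cases of ten; a barrier by itself moves by 5.6 kcal/mol in the median, at least twice as far as a gap (0.4 kcal/mol); these numbers are on the change of level alone, not on how true either level is.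

With 0.5 kcal/mol, the move of this pair's gap lies within the allowance of 0.9 kcal/mol; the pair's order, called at B3LYP-D3(BJ)/def2-SVP, comes too close to call at ωB97M-V/def2-TZVP.

How often such an estimate holds was counted on some computed cases of the class; for further cases it may hold less often.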